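The reactant side holds two molecules: an enamine, whose carbon-carbon double bond carries an amino group at one end and two methyl groups at the other, and ketene, a cumulated pair of double bonds ending in oxygen. The whole change is `C[C:6](=[CH:3]N)[CH3:1].C=[C:8]=[O:4]>>C=[C:8]([OH:4])[CH:3](N)[C:6](C)=[CH2:1]`. As drawn, C3-C8 forms, O4-H1 forms and C1-H1 breaks, and the reacting atoms close a ring of six at the transition state. In the computed path, where the path begins, the two partners lie side by side in one complex.

Bond by bond, the Wiberg order (IAO basis, at B3LYP-D3(BJ)/def2-SVP) at the reactant end of the path, then at the transition state, then at the product end: C3-C8 0.01, 0.69, 0.96; O4-H1 0.00, 0.28, 0.84; C1-H1 0.95, 0.58, 0.01; C3-C6 1.74, 1.16, 0.98; C6-C1 1.03, 1.31, 1.90; C8-O4 2.02, 1.40, 1.06.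

C3-C8 joins the amino-bearing carbon of the enamine to the central carbon of ketene, whereas O4-H1 ties the ketene oxygen to a hydrogen of one methyl group; in the calculation, at the transition state C3-C8, which forms, has gone through 71% of its change in bond order, the most among the bonds that form or break, and O4-H1, which forms, through 33%, the least.

In e, and once more in the order reactant end of the path, transition state, product end, the named atoms bear these IAO charges, at B3LYP-D3(BJ)/def2-SVP: C3 -0.05, -0.02, -0.02; C6 -0.06, 0.16, 0.02; C1 -0.38, -0.42, -0.31; H1 0.13, 0.23, 0.34; O4 -0.30, -0.48, -0.47; C8 0.43, 0.23, 0.19.

C6 is the enamine carbon that bears both methyl groups and stands between C3 and C1; C6 is more positive at the transition state than at either end of the path: by 0.22 e than at the reactant end, by 0.14 e than at the product end. C8 is the central carbon of ketene, held between its methylene group and O4, and among the named atoms C8 has become more negative by 0.20 e on the way to the transition state, more than any other. Signs left aside, there is more charge on the named atoms at the transition state than at the reactant end of the path or at the product end. Added up over the changing bonds that end at one atom, the Wiberg orders at the reactant end of the path, at the transition state and at the product end come to: C6 (C3-C6 and C6-C1): 2.77, 2.47, 2.88, lowest at the transition state; C8 (C3-C8 and C8-O4): 2.03, 2.09, 2.02, the same within 0.10 at all three. Lowest at the transition state, by 0.10 or more against both ends, in 84, neither lowest nor highest by that much in 15, highest in 1: that is how the sum of the orders of an atom's changing bonds stands in every 100 labelled carbon and hydrogen atoms, in the steps computed for this set as this one was, that have two or more such bonds and are more positive at the transition state than at either end of the path; C6 is among the 84 with the lowest sum at the transition state.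

For the passage of H1 from the methyl carbon to the ketene oxygen within this six-membered ring, the calculation gives a barrier in electronic energy above the separated molecules at ωB97M-V/def2-TZVP//B3LYP-D3(BJ)/def2-SVP in the gas phase that comes to 27.7 kcal/mol.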